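All four paths start from the same two molecules, the dipole `C/[CH:2]=[N+:3](/C)[O-:8]` and the imine `C/[N:1]=[CH:4]/CC(F)F`. The dipole is a chain of three atoms, C2, N3 and O8, with a positive formal charge on N3 and a negative formal charge on O8; a methyl group stands on C2 and another on N3. The imine has a double bond between N1 and C4, with a methyl group on N1 and a difluoroethyl group on C4. Each path joins the two ends of the chain to the two ends of that double bond: two bonds form, and a ring of five atoms closes. In every product C2-N3 drops to a single bond, and C4-N1 drops to a single bond as well.

The paths part over which end meets which, and over the shape of the transition state. Path 4 forms C2-C4 and O8-N1 through an exo transition state and ends at `C[C@@H:2]1[C@@H:4](CC(F)F)[N:1](C)[O:8][N:3]1C`, whose ring runs C2, N3, O8, N1, C4. For path 3 and for path 4 alike: this way round is one of two ways in which these two partners could add; calculation alone does not settle which way such partners take in an experiment. Path 2 pairs the atoms the other way: it forms C2-N1 and O8-C4, also through an exo transition state, and ends at `C[C@H:2]1[N:3](C)[O:8][C@H:4](CC(F)F)[N:1]1C`, whose ring runs C2, N3, O8, C4, N1. Path 1 forms those same two bonds through an endo transition state and ends at `C[C@@H:2]1[N:3](C)[O:8][C@H:4](CC(F)F)[N:1]1C`. Path 3 forms the two bonds of path 4 through an endo transition state and ends at `C[C@@H:2]1[C@H:4](CC(F)F)[N:1](C)[O:8][N:3]1C`. The two products with C2-C4 in the ring differ in the drawn configuration at C4, the two with C2-N1 in the ring at C2. Three things stand open. Which way of pairing the atoms comes with which barrier? Within each pairing, how do the exo and endo paths compare? And what differs at the transition states?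

By bond order is meant the Wiberg bond order in the IAO basis, by charge the IAO charge, at B3LYP-D3(BJ)/def2-SVP. How far have the two new bonds come at each saddle point? For the exo pairing of C2 with C4, the two forming bonds have made 48% of their change in bond order on average at the transition state of path 4. For the exo pairing of C2 with N1, the two forming bonds have made 44% of their change in bond order on average at the transition state of path 2. For the endo pairing of C2 with N1, the two forming bonds have made 41% of their change in bond order on average at the transition state of path 1. For the endo pairing of C2 with C4, the two forming bonds have made 47% of their change in bond order on average at the transition state of path 3. As for the place of these saddle points along the path, the transition state is central in all four paths.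

How high does each saddle point lie? What follows is electronic energy at ωB97M-V/def2-TZVP on geometries from B3LYP-D3(BJ)/def2-SVP in the gas phase wherever nothing else is named, with each barrier counted from the separated molecules. In the calculation, in rising order of the barrier in electronic energy above the separated molecules at ωB97M-V/def2-TZVP//B3LYP-D3(BJ)/def2-SVP in the gas phase: path 1, 11.5 kcal/mol; path 2, 19.1 kcal/mol; path 4, 25.2 kcal/mol; path 3, 29.6 kcal/mol. For the two paths that join C2 to N1, path 1 is favoured over path 2, of the paths computed, and the barrier in electronic energy above the separated molecules at ωB97M-V/def2-TZVP//B3LYP-D3(BJ)/def2-SVP in the gas phase of path 1 lies 7.6 kcal/mol below that of path 2. The series as a whole covers a range of 18.1 kcal/mol between the lowest and the highest value of the barrier in electronic energy above the separated molecules at ωB97M-V/def2-TZVP//B3LYP-D3(BJ)/def2-SVP in the gas phase in the series.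

What sets the four transition states apart? How evenly have the two new bonds grown at each saddle point? In the optimised structures, in rising order of the synchronicity at the transition state: path 3, 0.75, and path 4, 0.79, about the same; path 1, 0.87, and path 2, 0.91, about the same. Which new bond has come further on the two paths that join C2 to C4? At the transition state of path 4, C2-C4 is further along than O8-N1, and at the transition state of path 3, O8-N1 is less advanced than C2-C4. Charges bring the four saddle points side by side, beginning at the carbon end of the chain. In rising order of the charge on C2 at the transition state: path 4, -0.03 e, and path 3, -0.02 e, about the same; path 2, 0.04 e, and path 1, 0.06 e, about the same. Does the charge on C2 at the transition state go along with the barrier? Among the four paths, in every pair that differs in both, the lower barrier in electronic energy above the separated molecules at ωB97M-V/def2-TZVP//B3LYP-D3(BJ)/def2-SVP in the gas phase goes with the more positive charge on C2 at the transition state; in two further pairs the barrier differs though that charge does not. The other end of the chain is O8. In rising order of the charge on O8 at the transition state: path 1, -0.50 e; path 2, -0.44 e; path 3, -0.38 e, and path 4, -0.37 e, about the same. Does the charge on O8 at the transition state go along with the barrier? Among the four paths, in every pair that differs in both, the lower barrier in electronic energy above the separated molecules at ωB97M-V/def2-TZVP//B3LYP-D3(BJ)/def2-SVP in the gas phase goes with the more negative charge on O8 at the transition state; in one further pair the barrier differs though that charge does not. Now the reaction energies. In rising order of the reaction energy in electronic energy between the separate, relaxed molecules of the two sides at ωB97M-V/def2-TZVP//B3LYP-D3(BJ)/def2-SVP in the gas phase: path 1, -26.8 kcal/mol; path 2, -24.3 kcal/mol; path 4, 0.7 kcal/mol; path 3, 3.1 kcal/mol. Does the reaction energy go along with the barrier here? Among the four paths, the reaction energy between the separate, relaxed molecules of the two sides rises with the barrier in electronic energy above the separated molecules at ωB97M-V/def2-TZVP//B3LYP-D3(BJ)/def2-SVP in the gas phase.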